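`C[O:6][CH2:7][C:10](N)(N)[CH2:11]O>>C[O:6][C:10](N)(N)[CH2:7][CH2:11]O` is the first reaction. Its starting molecule is an open chain. O6 is the oxygen of a methyl ether: on one side it holds a methyl group, on the other the methylene C7. C7 is joined to C10, a carbon with no hydrogen of its own that bears two amino groups. The fourth neighbour of C10 is C11, a methylene that carries the hydroxyl group. Read along the chain, the sequence is methyl, O6, C7, C10, C11, hydroxyl.

Four bonds change here. C7-O6 breaks and C10-O6 forms: the methoxy group moves off the methylene and onto the carbon with the two amino groups. C10-C11 breaks and C7-C11 forms: the hydroxymethyl group goes the opposite way, from C10 to C7. C7 and C10 stay joined all the while, and the two groups swap places across the link between them. The reacting atoms O6, C7, C11 and C10 form a ring of four at the transition state. In the product, C10 holds three heteroatoms, the two nitrogens and O6. From C10 to the hydroxyl group there are now two methylenes in a row, C7 and C11. New at the end are a carbon that bears a methoxy group and two amino groups at once, and a hydroxyethyl arm. Gone are the methoxymethyl arm and the hydroxymethyl arm. Every hydrogen keeps the partner it had at the start.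

`Cc1[n:3][cH:1][n:5](C)[cH:9]1>>CC1=[C-:9][NH+:5](C)[CH:1]=[N:3]1` is the second reaction. Its starting molecule is an imidazole, a ring of five atoms, with two methyl groups. N5 is the ring nitrogen that bears one of the methyl groups. C1 is the ring carbon between the two nitrogens and carries a hydrogen. N3 is the other ring nitrogen, with nothing attached outside the ring. C9 is the ring carbon on the far side of N5 and carries H9. Its other ring neighbour is the unlabelled carbon with the second methyl group, which in turn is joined to N3.

C9-H9 breaks and N5-H9 forms: the hydrogen hops to the neighbouring ring atom. C9, H9 and N5 form a ring of three at the transition state, and C1 and N3 lie outside it. In the product, N5 has four bonds, to its methyl group, the former H9, C1 and C9, and is drawn with a formal positive charge. C9 keeps its two ring neighbours and nothing else, and is drawn with a formal negative charge. The product drawing places one double bond between C9 and the methyl-bearing carbon and another between C1 and N3. The ring of five atoms stays closed.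

Both reactions turn a molecule into an isomer of itself, and in both a group moves between two atoms that are directly joined. Much else differs. One molecule is a saturated chain with oxygen and nitrogen on it, the other an unsaturated ring with two nitrogens in it. One rearrangement swaps two groups and changes four bonds, the other moves a single atom and changes two. One product carries no formal charge, the other carries a plus and a minus on neighbouring atoms. Set side by side, one or more of the bonds that form or break in the second reaction end at a hydrogen atom, in the first reaction none does; both start from one molecule and end as one.

Each barrier is counted from the minimum at the reactant end of the path; all stand at ωB97M-V/def2-TZVP on geometries from B3LYP-D3(BJ)/def2-SVP in the gas phase. Zero-point and thermal terms come from a frequency calculation at B3LYP-D3(BJ)/def2-SVP, at 298.15 K. From electronic energy to free energy, the first reaction's barrier in kcal/mol reads 86.3 (electronic energy), 81.5 (zero-point energy added), 82.2 (enthalpy), 80.1 (free energy, harmonic, 1 atm), 80.7 (free energy, low modes after Grimme, 1 M). For the second reaction, in kcal/mol: 90.9 in electronic energy, 87.2 with zero-point energy, 87.1 as an enthalpy, 87.5 as a free energy (harmonic, 1 atm), 87.4 as a free energy (low modes after Grimme, 1 M). From 1 atm to 1 M neither free-energy barrier moves: in each reaction one species becomes one saddle point. Apart from the standard state, the last step moves the first reaction's barrier by about +0.5 and the second's by about -0.2 kcal/mol: the low modes' treatment after Grimme.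

With a swap of methoxy and hydroxymethyl groups on one hand and a hydrogen hop on the other, zero-point energy shifts the first reaction's barrier by -4.8 and the second reaction's by -3.7 kcal/mol; 1.1 kcal/mol lies between the two steps, and the lower one is the first reaction's. Counted off the drawings, the chain has twelve bonds to hydrogen: three on the methyl group, two on each methylene, two on each amino group and one on the hydroxyl group. The imidazole has eight: three on each methyl group and one on each of two ring carbons. In the calculation the first reaction has twelve modes above 2,500 cm-1 in the reactant and twelve at the saddle point; the second has eight and seven; in both the first count equals the number of bonds to hydrogen atoms. The second reaction is the one where C9-H9 breaks and N5-H9 forms. Computed for both rearrangements, of the two zero-point steps the modes above 2,500 cm-1 give -0.2 in the first reaction and -4.5 kcal/mol in the second, 4.3 kcal/mol apart, the lower in the second reaction; all other modes together give -4.6 in the first and +0.8 kcal/mol in the second. Against the run of pairs of this kind, of which 79 in 100 show it, the reaction with a hydrogen among the atoms whose bonds form or break does not have the lower zero-point step. Each rearrangement also has a family of its own kind to stand in. For the chain rearrangement, the first reaction's zero-point step, -4.8 kcal/mol, lies below the first tenth of the 2,894 reactions from one molecule with no hydrogen among the atoms whose bonds form or break, whose changing bonds close a ring of four: median -1.9, first and last tenth -3.3 and -0.8 kcal/mol. Turning to the hydrogen hop from C9 to N5, -3.7 kcal/mol is the second reaction's zero-point step; the 624 reactions from one molecule, where a hydrogen goes from carbon to nitrogen, have a median of -3.9, with the first tenth at -4.9 and the last at -3.1 kcal/mol: it lies between the two tenths. Between the group swap on the chain and the hydrogen hop on the ring, the second reaction's barrier is the higher in both: by 4.6 kcal/mol in electronic energy and by 6.7 kcal/mol in free energy (low modes after Grimme, 1 M), a gap wider by 2.1 kcal/mol.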